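`[CH2:4]=[NH+:8][CH2-:1].CCC[CH:6]=[CH2:5]`

We have two bonds to make, C4-C5 and C1-C6, and the labels stand on the board in `[CH2:4]=[NH+:8][CH2-:1].CCC[CH:6]=[CH2:5]>>CCC[C@H:6]1[CH2:1][NH:8][CH2:4][CH2:5]1`. Against them stand two drawn double bonds: C4-N8 drops to a single bond, and C5-C6 drops to a single bond. As drawn, from left to right, this step is a 1,3-dipolar cycloaddition of an azomethine ylide to an alkene.

Let us read the two molecules one at a time. In `[CH2:4]=[NH+:8][CH2-:1]` three atoms form a chain, C4, N8 and C1, with the positive charge drawn on N8, the negative charge drawn on C1 and the double bond between C4 and N8. In `CCC[CH:6]=[CH2:5]` the double bond joins C5, a methylene end, to C6, which carries the propyl group. Each end of the chain is drawn with its own carbon in the product: C1 is joined to C6, and C4 is joined to C5. The drawn product `CCC[C@H:6]1[CH2:1][NH:8][CH2:4][CH2:5]1` is a ring of five atoms, C6, C1, N8, C4 and C5, with the propyl group on C6 and one hydrogen on N8.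

We settle two conventions on the corner of the board. For the bonds, by bond order is meant the Wiberg bond order in the IAO basis. For the energies, read every energy as electronic energy at B3LYP-D3(BJ)/def2-SVP in the gas phase unless the sentence names something else, and every barrier as measured from the complex of the two partners.

Now we walk the path from the reactant end, one question at a time. Where does the transition state lie? The transition state is reached at 33% of the stretch of the path in which the bonds change. How high does it stand? The optimised saddle point carries a barrier of 2.8 kcal/mol above the complex of the two partners, in electronic energy at B3LYP-D3(BJ)/def2-SVP in the gas phase. Beside that figure we write a barrier of 4.1 kcal/mol above the complex of the two partners, in electronic energy at ωB97M-V/def2-TZVP//B3LYP-D3(BJ)/def2-SVP in the gas phase.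

How far have the two forming bonds come at that saddle point? The two forming bonds have made 22% of their change in bond order at the transition state, on average: by that measure (under 40% early, over 60% late) it is early; where it lies on the way, in per cent of the stretch, is another measure. Do C4-C5 and C1-C6 change together, or does one run ahead of the other? Along the path C4-C5 and C1-C6 change together.

Next we keep our eyes on the four carbons C4, C5, C1 and C6. 52% of the way along the stretch of the path in which the bonds change the electronic energy at B3LYP-D3(BJ)/def2-SVP in the gas phase lies 0.8 kcal/mol below the complex of the two partners; C4-C5 measures 2.28 Å (bond order 0.49), C1-C6 measures 2.25 Å (0.48).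

Now the bond to read is C1-C6, with C4-C5 beside it: 99% of the way along that stretch the energy lies at -50.1 kcal/mol; C4-C5 measures 1.71 Å (bond order 0.94), C1-C6 measures 1.71 Å (0.92).

The point at 99% of that stretch is not the path's end: its energy stands 11.6 kcal/mol above the minimum at the product end of the path. The calculation gives a reaction energy of -61.7 kcal/mol between the minima at the two ends of the path, in electronic energy at B3LYP-D3(BJ)/def2-SVP in the gas phase.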